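`[Ni:3](<-[P:5](C)(c1ccccc1)C)([Cl:2])[CH2:1][CH2:4]c1ccc(cc1)/C=N/c1nc(OC)nc(n1)C`

Start with what stays put: the benzene ring on C4, its imine link and the triazine ring at the far end, with a methoxy and a methyl group on it, are the same on both sides, and P5 and Cl2 stay bonded to Ni3. Here is the step: `[Ni:3](<-[P:5](C)(c1ccccc1)C)([Cl:2])[CH2:1][CH2:4]c1ccc(cc1)/C=N/c1nc(OC)nc(n1)C>>[NiH:3]<-1([Cl:2])(<-[P:5](C)(c2ccccc2)C)<-[CH:4](c2ccc(cc2)/C=N/c2nc(nc(C)n2)OC)=[CH2:1]1`. What happens here is the loss of a beta hydrogen from a nickel alkyl to the metal. As drawn, Ni3-H4 forms while C4-H4 breaks; C4 joins Ni3 as part of the bound alkene. Both geometries and energies were computed with OrbMol v2 (a neural network potential). What sits on Ni3? The ligands of Ni3 at the start include dimethylphenylphosphine and chloride. The drawing also bonds C1 to Ni3, and the aryl group hangs on C4, the next carbon along the alkyl chain. The drawing leaves it out, but at the start H4 and C4 are already held by Ni3, an agostic contact. At the start C1 stands across Ni3 from P5, at the end the former H4 from Cl2; rearranged forms were not examined. The complex was taken as a singlet throughout.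

The forecaster had the drawing, the kind of step, the method and a note on the starting form, and no number. The forecaster saw the start as already well along the path: with the beta carbon-hydrogen bond held on the metal, no rotation or ligand loss was needed, and H4 only had to pass from C4 to Ni3 while C1 and C4 tightened into a side-on alkene, which pointed to a small barrier, little beyond the cost of stretching an already weakened bond. The ligand arrangement looked helpful too: chloride seemed a weak partner for H4 that would not fight the growing hydride, and turning the alkyl into a softer alkene donor promised relief from its strained pairing with P5. A neutral metal bearing chloride seemed less electrophilic than a cationic one, which suggested a moderate agostic contact that gave up little stabilisation on breaking. The aryl group on C4 was expected to conjugate with the new double bond, and its electron-poor imine and triazine tail to make the alkene a better acceptor of back-donation from nickel. That helped the end, yet trading a carbon-hydrogen bond and a metal-alkyl bond for a metal-hydride bond and a pi bond still seemed to cost a little, and the forecaster settled on a mildly uphill step with the end just below a late saddle point. The bond from Ni3 to H4 was thought to be near its hydride length there, slightly longer than its final value.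

Now the calculation, geometry first. Ni3-H4 is 1.59 Å before the step, 1.44 Å in the transition state and 1.44 Å after the step. For Ni3-H4 at the transition state the forecast came to 1.47 Å, 0.03 Å too long. Before the step C4-H4 comes to 1.25 Å. No length is given for C4-H4 in the transition structure, where the method is less certain. Ni3-C4 is 2.07 Å before the step. On the carbon side, Ni3-C1 moves from 1.89 Å before the step to 2.00 Å at the saddle. C1-C4 is 1.47 Å before the step, 1.40 Å at the saddle point and 1.36 Å after the step. Then the bystanders on the metal. Ni3-P5 reads 2.18 Å at the transition state, against 2.24 Å before the step and 2.13 Å after the step. Before the step Ni3-Cl2 is 2.17 Å, at the transition state 2.21 Å, after the step 2.24 Å.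

Energies next. OrbMol v2 imitates ωB97M-V/def2-TZVPD; a small network taught at this level on like steps corrected its electronic energies. The electronic energies hold no zero-point energy, and a hydrogen moves in this step. The scale is gas-phase electronic energy, from the starting minimum. How much does the hydrogen transfer cost? The step needs a climb of 1.2 kcal/mol to the saddle point. A single initial conformer underlies the barrier. The guess for the barrier, 6.0 kcal/mol, was 4.8 kcal/mol too high. And where does it finish? The step ends 1.5 kcal/mol below its start. For end minus start the forecast was 3.0 kcal/mol, 4.5 kcal/mol too high. In one direction, forward or back, the barrier lies near the error of the method.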